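`[CH:6]#[N+:2][NH-:4].CS[C:9]#[C:8]C`

Which bonds have to be made, and which have to change, among C6, N2, N4, C8 and C9 in `[CH:6]#[N+:2][NH-:4].CS[C:9]#[C:8]C>>CS[c:9]1[cH:6][n:2][nH:4][c:8]1C`?

The step drawn here, read from left to right, is a 1,3-dipolar cycloaddition of a nitrile imine to an alkyne.

Take the nitrile imine on the left, and you see a chain of three heavy atoms: C6, N2 and N4. C6 carries one hydrogen and is triply bonded to N2. N2 carries the formal positive charge. N4 holds one hydrogen and carries the formal negative charge. Now the alkyne. C9 and C8 are its two triply bonded carbons. What sits on them? C9 bears a methylthio group, attached through sulfur, and C8 bears a methyl group.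

Which atom finds which partner? You can read that off the product. C6 is bonded to C9 there, so C6-C9 forms. N4 is bonded to C8 there, so N4-C8 forms. Two bonds form, and each joins one molecule to the other. And what has to be broken? No bond is lost altogether. C6-N2 and C9-C8 are both triple bonds on the left, and neither is a triple bond in the product. N2-N4 links the two nitrogens on both sides of the arrow. At the saddle point, the reacting atoms C6, N2, N4, C8 and C9 form a ring of five atoms.

What do you find new in the product? It holds a ring of five atoms, and the two formal charges are gone. The methylthio group stays on C9, the methyl group stays on C8, and N4 keeps its hydrogen.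

Counted from the separated molecules; in this class two molecules meet at the saddle point; all at B3LYP-D3(BJ)/def2-SVP in the gas phase, the geometries and harmonic frequencies too. Vibrations keep half a quantum each even at absolute zero: the zero-point energy; its change on the way to the saddle point goes into the barrier. The barrier goes from 6.5 kcal/mol in electronic energy to 7.7 kcal/mol with zero-point energy: by +1.2 kcal/mol. Over 108 counted reactions of the class: a median of +0.8 kcal/mol, +0.5 kcal/mol to +1.1 kcal/mol for four in five. For a further reaction of the class: its electronic barrier plus 0.8 kcal/mol, margin 0.3 kcal/mol: enough in at least four of five counted reactions. This reaction's own sum, 7.3 kcal/mol, misses the computed 7.7 kcal/mol by 0.4 kcal/mol: outside the margin.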